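In `CCO[C:7]1=[CH:6][C@H:8]2[CH:5]=[CH:1][C@@H:3]1O2` an ethoxy group stands on C7, and in `F[C:7]1=[CH:6][C@@H:8]2[CH:5]=[CH:1][C@H:3]1O2` a fluoro group stands on the same atom. The rest of each reactant is the same oxygen-bridged frame: C3 and C8 are the bridgeheads, joined through the oxygen, and C1 and C5 carry the second double bond. C7 is itself a reacting atom: it holds one of the two bonds that break, C3-C7, and the other is C8-C6. Once both are gone, C7 and C6 leave as the alkyne, `C#COCC` or `C#CF`, and the ring with the oxygen remains as furan, `c1ccoc1`.

What should the group on C7 do to the barrier? The forecaster reasoned that the energy of the alkyne fragment should govern the difference. The forecaster argued that the oxygen lone pair of the ethoxy group would conjugate with the developing triple bond. The forecaster thought that fluorine would sit less comfortably on an alkyne carbon than on the alkene carbon of the reactant. The forecaster expected the ethoxy member to have the lower barrier and guessed a size for the gap.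

Unless something else is named, an energy here is an electronic energy at ωB97M-V/def2-TZVP on geometries from B3LYP-D3(BJ)/def2-SVP in the gas phase, and a barrier is counted from the reactant at its lowest located minimum. The blind forecast that the ethoxy member would have the lower barrier holds: the barrier in electronic energy above the reactant at its lowest located minimum at ωB97M-V/def2-TZVP//B3LYP-D3(BJ)/def2-SVP in the gas phase for the fluoro member, 50.0 kcal/mol, is higher than that for the ethoxy member, 48.5 kcal/mol. On the margin between the two, the blind forecast of 3.0 kcal/mol for the gap by which the ethoxy member would lie below the other, both barriers taken in electronic energy above the reactant at its lowest located minimum at ωB97M-V/def2-TZVP//B3LYP-D3(BJ)/def2-SVP in the gas phase, came out 1.5 kcal/mol too large, which counts as a hit. In the calculation, the barrier in electronic energy above the reactant at its lowest located minimum at ωB97M-V/def2-TZVP//B3LYP-D3(BJ)/def2-SVP in the gas phase of the ethoxy member lies 1.5 kcal/mol below that of the fluoro member.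

Which bond comes up for inspection at the transition state? The group stands on C7. The next bond to ask about is C3-C7. C3-C7 at the transition state of the ethoxy member, 2.07 Å, is longer than that bond at the transition state of the fluoro member, 2.00 Å. The other breaking bond is C8-C6. C8-C6 at the transition state of the fluoro member, 2.42 Å, is longer than that bond at the transition state of the ethoxy member, 2.28 Å.

How do the two bonds compare inside one member? Within the ethoxy member, C3-C7 at the transition state of the ethoxy member, 2.07 Å, is shorter than C8-C6, 2.28 Å. Within the fluoro member, C3-C7 at the transition state of the fluoro member, 2.00 Å, is shorter than C8-C6, 2.42 Å.

How far have the bonds come? By bond order is meant the Wiberg bond order in the IAO basis, at B3LYP-D3(BJ)/def2-SVP. C8-C6 is further along than C3-C7 at the transition state of the fluoro member. For the two breaking bonds as a pair, the mean share of their change in bond order that the two breaking bonds have made at the transition state of the fluoro member, 63%, and that at the transition state of the ethoxy member, 62%, are about the same. The transition state is late in both members.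

How evenly do they change? The synchronicity at the transition state of the fluoro member, 0.88, is smaller than that at the transition state of the ethoxy member, 0.94.

Where does the step end? The reaction energy in electronic energy between the separate, relaxed molecules of the two sides at ωB97M-V/def2-TZVP//B3LYP-D3(BJ)/def2-SVP in the gas phase for the ethoxy member, 23.3 kcal/mol, is lower than that for the fluoro member, 26.9 kcal/mol.

Does the C8-C6 distance at the transition state go along with the barrier in this pair?

In this pair the lower barrier in electronic energy above the reactant at its lowest located minimum at ωB97M-V/def2-TZVP//B3LYP-D3(BJ)/def2-SVP in the gas phase goes with the shorter C8-C6 distance at the transition state.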